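Which groups sit on the reacting atoms can be read off the drawn reaction, `C1COC([C@H:3]2[O:2][O:4][O:6][CH2:8]2)O1>>[O+:6]([O-:4])=[CH2:8].C1COC([CH:3]=[O:2])O1`.

As drawn, from left to right, this step is a cycloreversion of a primary ozonide to a carbonyl oxide and a carbonyl compound.

What does the reactant consist of? Two five-membered rings, joined by one single bond. One ring is made of C3, O2, O4, O6 and C8: three oxygens in an unbroken chain, closed by two carbons that are bonded to each other. The other ring is a dioxolane, with two oxygens on one acetal carbon and a two-carbon bridge linking those oxygens.

What sits on each carbon of the oxygen-rich ring? C3 is a stereocentre. It bears one hydrogen, O2, C8 and the acetal carbon of the dioxolane, so two further oxygens stand one atom away from it. C8 is a plain methylene carbon, with two hydrogens, O6 and C3.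

And the three oxygens? O2 is bonded to C3 and to O4. O6 is bonded to C8 and to O4. O4 stands in the middle of the chain, bonded to oxygen on both sides.

Which bonds break? Two of them: C8-C3, between the two carbons, and O4-O2, within the oxygen chain. The ring opens at these two places, and the reactant becomes two separate molecules.

What is new in each of them? In one, O2-C3 rises to a double bond: C3 is now an aldehyde carbon that bears its hydrogen and the intact dioxolane, and its stereocentre is gone. In the other, C8-O6 rises to a double bond: C8 remains a methylene end, O6 bears a formal positive charge and O4, now the terminal oxygen, a formal negative charge.

Counted from the reactant at its lowest located minimum; in this class one molecule passes through the saddle point; all at B3LYP-D3(BJ)/def2-SVP, geometries and harmonic frequencies too, as an ideal gas at 298.15 K and 1 atm. The Gibbs free energy of activation is the electronic barrier plus the changes in zero-point energy and thermal enthalpy, plus the entropy term, which is minus the temperature times the change in entropy. The barrier goes from 17.9 kcal/mol in electronic energy to 15.0 kcal/mol in free energy: by -2.9 kcal/mol. By itself the entropy term is -0.7 kcal/mol: on one molecule's way to the saddle point, translation and nearly all rotation stay as they were. 32 reactions counted for the class: a median correction of -2.1 kcal/mol, four in five between -2.5 kcal/mol and -1.6 kcal/mol; here it lies under that range. For a further reaction of the class: its electronic barrier less 2.1 kcal/mol, margin 0.5 kcal/mol: enough in at least four of five counted reactions. 17.9 kcal/mol less 2.1 kcal/mol leaves 15.8 kcal/mol; computed: 15.0 kcal/mol; the gap, 0.8 kcal/mol, lies outside the margin.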